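Note to self: start with the groups on the reacting atoms, as drawn in `CC/[C:9](=[N:2]\C)[O:8][c:7]1ccccc1>>CC[C:9]([N:2](C)[c:7]1ccccc1)=[O:8]`. As drawn, from left to right, this step is a Chapman rearrangement.

The left side is an imidate, one neutral molecule with no formal charge drawn. C9 carries an ethyl group and has two heteroatom partners: N2 through a double bond and O8 through a single bond. N2 bears a methyl group as its second carbon substituent. O8 bridges C9 and C7, and C7 is the ring carbon through which the phenyl group hangs on that oxygen. The right side is an amide of propanoic acid, also neutral, with the same atoms as the left side. Its nitrogen, N2, has three carbon partners: C9, the methyl carbon and C7. Its oxygen, O8, has C9 as its one partner. New on this side is C7-N2, which puts the phenyl group on nitrogen. Gone is C7-O8: C7 passes from O8 to N2. O8-C9 rises to a double bond. C9-N2 drops to a single bond.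

A reaction energy is the difference between the reactant and the product, each at its lowest located minimum; both levels are run on one set of geometries, from B3LYP-D3(BJ)/def2-SVP; all energies are electronic energies in the gas phase. This step's reaction energy reads -22.1 kcal/mol at B3LYP-D3(BJ)/def2-SVP and -20.6 kcal/mol at B3LYP-D3(BJ)/def2-TZVP; that is a shift of +1.5 kcal/mol. Among the 151 steps counted for this class, shifts run from +0.2 kcal/mol to +1.6 kcal/mol in eight cases of ten, with a median of +1.0 kcal/mol; this step, one of those counted, lies inside that span. For a further step in this class, add 1.0 kcal/mol to its reaction energy at B3LYP-D3(BJ)/def2-SVP to estimate the one at B3LYP-D3(BJ)/def2-TZVP, with a margin of 0.8 kcal/mol, as far as that span reaches from the median; such a margin covers the move from one level to the other and says nothing of the error left at the second. On this step: -22.1 kcal/mol plus 1.0 kcal/mol gives -21.1 kcal/mol; at B3LYP-D3(BJ)/def2-TZVP the calculation gives -20.6 kcal/mol; the two values lie 0.5 kcal/mol apart, inside the margin.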